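The bonds to be made and broken stand in the labels of `C[C:1](=O)[O:2][N-:4][C:9](=[O:5])[CH2:3]c1cccc([N+](=O)[O-])c1>>C[C:1](=O)[O-:2].O=[N+]([O-])c1cccc([CH2:3][N:4]=[C:9]=[O:5])c1`. C3-N4 forms, C3-C9 breaks and N4-O2 breaks. As drawn, from left to right, this step is a Lossen rearrangement of an O-acyl hydroxamate anion to an isocyanate and a carboxylate ion.

The methylene carbon C3 leaves C9 for N4, and O2 departs from N4 with the carbonyl carbon C1 still attached. C9-N4 rises to a double bond. C3 carries a benzene ring with a nitro group meta to it. The reactant bears its negative charge on N4, the drawn products on O2. How high is the climb to the saddle point, and how far does the quoted figure move with the kind of energy, the level of theory and the medium?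

A height needs a convention: unless the sentence names something else, read every energy as electronic energy at ωB97M-V/def2-TZVP on geometries from B3LYP-D3(BJ)/ma-def2-SVP (with p functions on hydrogen) in a conductor-like polarizable continuum model of water and every barrier as measured from the reactant at its lowest located minimum; the geometries were optimised in that medium too. The calculation finds a barrier of 31.9 kcal/mol at ωB97M-V/def2-TZVP//B3LYP-D3(BJ)/ma-def2-SVP (with p functions on hydrogen) in a conductor-like polarizable continuum model of water, in electronic energy, above the reactant at its lowest located minimum.

What becomes of that figure when the bare electronic energy gives way to other kinds of energy? The first kind in the row yields a barrier of 29.1 kcal/mol at ωB97M-V/def2-TZVP//B3LYP-D3(BJ)/ma-def2-SVP (with p functions on hydrogen) in a conductor-like polarizable continuum model of water, in electronic energy with zero-point energy, above the reactant at its lowest located minimum. Next comes a barrier of 29.7 kcal/mol at ωB97M-V/def2-TZVP//B3LYP-D3(BJ)/ma-def2-SVP (with p functions on hydrogen) in a conductor-like polarizable continuum model of water, in enthalpy, above the reactant at its lowest located minimum. The row continues with a barrier of 27.8 kcal/mol at ωB97M-V/def2-TZVP//B3LYP-D3(BJ)/ma-def2-SVP (with p functions on hydrogen) in a conductor-like polarizable continuum model of water, in free energy (harmonic, 1 atm), above the reactant at its lowest located minimum.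

The treatment of low modes after Grimme gives each vibration an entropy between that of a harmonic oscillator and that of a free rotor, closer to the rotor the softer the vibration, and it leaves zero-point energy and enthalpy harmonic. With that treatment the saddle point comes out at a barrier of 28.2 kcal/mol at ωB97M-V/def2-TZVP//B3LYP-D3(BJ)/ma-def2-SVP (with p functions on hydrogen) in a conductor-like polarizable continuum model of water, in free energy (low modes after Grimme, 1 atm), above the reactant at its lowest located minimum.

The standard state is the last choice of this kind. The harmonic treatment then gives a barrier of 27.8 kcal/mol at ωB97M-V/def2-TZVP//B3LYP-D3(BJ)/ma-def2-SVP (with p functions on hydrogen) in a conductor-like polarizable continuum model of water, in free energy (harmonic, 1 M), above the reactant at its lowest located minimum. The treatment after Grimme gives a barrier of 28.2 kcal/mol at ωB97M-V/def2-TZVP//B3LYP-D3(BJ)/ma-def2-SVP (with p functions on hydrogen) in a conductor-like polarizable continuum model of water, in free energy (low modes after Grimme, 1 M), above the reactant at its lowest located minimum.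

How much does the level of theory move the electronic barrier, with the geometries left in place? On the geometries optimised at B3LYP-D3(BJ)/ma-def2-SVP (with p functions on hydrogen), the saddle point's and those of the minima on both sides, the barrier in electronic energy above the reactant at its lowest located minimum in a conductor-like polarizable continuum model of water comes to 27.4 kcal/mol at B3LYP-D3(BJ)/ma-def2-SVP (with p functions on hydrogen), 24.6 kcal/mol at B3LYP-D3(BJ)/def2-TZVP, 32.9 kcal/mol at M06-2X/def2-TZVP, 29.8 kcal/mol at PBE0-D3(BJ)/def2-TZVP and 31.9 kcal/mol at ωB97M-V/def2-TZVP.

What of the medium, the last thing varied here? Three media enter the comparison. The barrier, counted from the reactant at its lowest located minimum, falls by 1.6 kcal/mol on the way from the gas phase into a conductor-like polarizable continuum model of dichloromethane, at B3LYP-D3(BJ)/ma-def2-SVP (with p functions on hydrogen), both on the geometries optimised in a conductor-like polarizable continuum model of water, in electronic energy. For the second medium of the series, the barrier, counted from the reactant at its lowest located minimum, falls by 2.1 kcal/mol on the way from the gas phase into a conductor-like polarizable continuum model of acetonitrile, at B3LYP-D3(BJ)/ma-def2-SVP (with p functions on hydrogen), both on the geometries optimised in a conductor-like polarizable continuum model of water, in electronic energy. For the third, the barrier, counted from the reactant at its lowest located minimum, falls by 2.2 kcal/mol on the way from the gas phase into a conductor-like polarizable continuum model of water, at B3LYP-D3(BJ)/ma-def2-SVP (with p functions on hydrogen), both on the geometries optimised in a conductor-like polarizable continuum model of water, in electronic energy.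

Where does the step lead, once the saddle point is passed? The path shows a -32.8 kcal/mol reaction energy at B3LYP-D3(BJ)/ma-def2-SVP (with p functions on hydrogen) in a conductor-like polarizable continuum model of water, in electronic energy, between the minima at the two ends of the path. It also shows a -28.8 kcal/mol reaction energy at ωB97M-V/def2-TZVP//B3LYP-D3(BJ)/ma-def2-SVP (with p functions on hydrogen) in a conductor-like polarizable continuum model of water, in electronic energy, between the minima at the two ends of the path.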